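`C[Si](C)(C)[C:10]1=[C:9](Cl)[C:4](=[O:6])[C:1](=[O:8])[O:2]1>>C[Si](C)(C)[C:10]([C:9](Cl)=[C:4]=[O:6])=[O:2].[C-:1]#[O+:8]`

`CC(C)[C:10]1=[C:9](Cl)[C:4](=[O:6])[C:1](=[O:8])[O:2]1>>CC(C)[C:10]([C:9](Cl)=[C:4]=[O:6])=[O:2].[C-:1]#[O+:8]`

Each of the two reactions drawn here, read from left to right, is a loss of carbon monoxide from a furan-2,3-dione to an alpha-oxoketene.

Common to the trimethylsilyl member and the isopropyl member is a five-membered ring of C10, C9, C4, C1 and O2, with a double bond between C10 and C9. Chlorine stands on C9, C4 carries the carbonyl oxygen O6, and C1 carries the carbonyl oxygen O8. In each reaction two ring bonds break, O2-C1 and C1-C4, and the ring opens. C1 is released with O8 as carbon monoxide, one of the two products. The other product is an open chain. In that chain, O2-C10 rises to a double bond, C9-C10 drops to a single bond, and C4-C9 rises to a double bond. C4 ends as the ketene carbon, bonded to C9 and O6, and chlorine remains on C9. One group differs between the members, and it sits on C10: a trimethylsilyl group, attached through silicon, in the trimethylsilyl member, and an isopropyl group, attached through its middle carbon, in the isopropyl member. C10 carries neither of the breaking bonds. It is bonded directly to O2, an atom that loses a bond. In the open-chain product the group stands on the carbonyl carbon C10, next to C9.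

Either member's barrier starts from the reactant at its lowest located minimum; electronic energy and the gas phase apply to every barrier here; each structure is the one optimised at B3LYP-D3(BJ)/def2-SVP, whatever the level of its energy; two barriers that lie 1.0 kcal/mol or less apart count as too close to call.

The trimethylsilyl member comes to a barrier of 33.1 kcal/mol at B3LYP-D3(BJ)/def2-SVP, the isopropyl member to one of 30.7 kcal/mol: the isopropyl member has the lower barrier, by 2.4 kcal/mol.

At B3LYP-D3(BJ)/def2-TZVP, the trimethylsilyl member has a barrier of 30.5 kcal/mol and the isopropyl member one of 28.2 kcal/mol; the gap is 2.3 kcal/mol, and the lower barrier is the isopropyl member's.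

With the change of level the trimethylsilyl member's barrier moves by -2.6 kcal/mol and the isopropyl member's by -2.5 kcal/mol; taken as the isopropyl member's barrier less the trimethylsilyl member's, the gap is -2.4 kcal/mol at B3LYP-D3(BJ)/def2-SVP and -2.3 kcal/mol at B3LYP-D3(BJ)/def2-TZVP, a move of 0.1 kcal/mol.

Over 345 counted pairs, made of 238 reactions of this class, a single barrier moves by a median of 3.4 kcal/mol, the gap of a pair by a median of 0.2 kcal/mol, signs left aside; eight of ten gaps stay within 0.7 kcal/mol; counted over the 196 pairs whose gap is called at B3LYP-D3(BJ)/def2-SVP: the same order at B3LYP-D3(BJ)/def2-TZVP in 179, the other order in none, too close to call in 17; this pair is one of those counted.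

When a further pair of the class is taken up, the estimate of the gap at B3LYP-D3(BJ)/def2-TZVP is the gap at B3LYP-D3(BJ)/def2-SVP, to within 0.7 kcal/mol in eight cases of ten; a barrier by itself moves by 3.4 kcal/mol in the median, at least twice as far as a gap (0.2 kcal/mol); the 0.7 kcal/mol comes from the spread of the gaps' moves and says nothing of the error of either level.

Here the gap moves by 0.1 kcal/mol, which is within the allowance of 0.7 kcal/mol; the isopropyl member has the lower barrier at B3LYP-D3(BJ)/def2-SVP and at B3LYP-D3(BJ)/def2-TZVP alike: the order holds.

How often such an estimate holds was counted on some computed cases of the class; for further cases it may hold less often.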